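`FC(F)(F)c1ccc([N:3]=[N+:2]=[N-:7])cc1.N#C[C:4]#[CH:5]`

The azide nitrogen N3 carries a benzene ring, and this ring bears a trifluoromethyl group para to the azide. N3 is bonded to the central nitrogen N2, and N2 to the terminal nitrogen N7, which carries no substituent. As drawn, N2 has a formal positive charge and N7 a formal negative charge. In the alkyne, C4 carries a cyano group and C5 carries a hydrogen atom, and a triple bond joins these two carbons. One reacting atom of each partner thus bears a substituent with more than one heavy atom: the aryl group on N3 and the cyano group on C4. The other two ends of the reacting atoms are N7, bare, and C5, with its hydrogen. The reaction as drawn is `FC(F)(F)c1ccc([N:3]=[N+:2]=[N-:7])cc1.N#C[C:4]#[CH:5]>>N#C[c:4]1[n:3](-c2ccc(C(F)(F)F)cc2)[n:2][n:7][cH:5]1`. As drawn, from left to right, this step is a 1,3-dipolar cycloaddition of an azide to an alkyne.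

Two bonds form, and both run between the partners. N3-C4 forms between the aryl-bearing nitrogen and the cyano-bearing carbon. N7-C5 forms between the terminal nitrogen and the hydrogen-bearing carbon. The three nitrogens of the azide and the two carbons of the alkyne thereby make up one closed ring, so the product is a triazole with a five-membered ring. Read round this ring, the atoms run N3, N2, N7, C5, C4 and back to N3. C4-C5 is drawn as a triple bond in the alkyne and as a ring bond in the product. N2 and N7 stand side by side in the chain of the azide, and they stand side by side in the ring of the product, each without a substituent. In the product, N3 still bears the aryl group, C4 still bears the cyano group and C5 still bears its hydrogen, so the aryl and cyano groups stand on neighbouring ring atoms. The formal charges of the azide are absent from the product as drawn. The benzene ring, the trifluoromethyl group and the cyano group pass through the step with their own bonds as drawn in the reactants.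

Counted from the complex of the two partners, the energies are electronic, at B3LYP-D3(BJ)/def2-SVP in the gas phase; how far a bond has come is measured by the share made of its change in Wiberg bond order from end to end of the path. 17.6 kcal/mol is the barrier, -62.7 kcal/mol the reaction energy. The saddle point has N3-C4 at 2.28 Å (bond order 0.23) and N7-C5 at 2.03 Å (bond order 0.37). There the two forming bonds have come 23% of their way on the mean; in its class, 145 steps computed alike, the median is 22% and eight of ten lie between 21% and 24%: this step lies at the upper edge of that span, within a point of its end. Of these steps the half with a reaction energy of -66.6 kcal/mol or under has its saddle points at a median of 21%, the other half at 22%: within a point of each other: in this class the two halves do not part; this step is of the less downhill half. Taken class by class, 87 classes computed alike: the classes' saddle points lie at a median of 27% in the third with the most downhill median reaction energies (-107.9 kcal/mol to -31.5 kcal/mol), 39% in the middle third, 51% in the third at the uphill end (-9.5 kcal/mol to +39.7 kcal/mol); this step's class, at -66.6 kcal/mol, belongs to the first third; for related steps textbooks know this direction, the more downhill the earlier the saddle point, as the Hammond postulate. A next step of this step's class has 2 points to allow for around the class's median: eight of ten or more of its steps keep within that.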